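At what point of its path does the saddle point of the step `Fc1cc(F)cc([C:7]#[N+:4][S-:5])c1.CC(C)(C)[C:3]#[CH:1]>>CC(C)(C)[c:3]1[s:5][n:4][c:7](-c2cc(F)cc(F)c2)[cH:1]1` lie, and where does that place the step among the steps of its class?

C7 carries an aryl group: a phenyl ring with two fluorine atoms, each meta to the ring carbon bonded to C7. C3 carries a tert-butyl group, a quaternary carbon with three methyl groups, and C1, at the other end of the alkyne, carries one hydrogen. N4 is bonded only to C7 and S5, and S5 only to N4. The formal charges of `Fc1cc(F)cc([C:7]#[N+:4][S-:5])c1` stand on these two atoms, plus on N4 and minus on S5. The partner `C#CC(C)(C)C` is a terminal alkyne, uncharged as drawn.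

As drawn, from left to right, this step is a 1,3-dipolar cycloaddition of a nitrile sulfide to an alkyne.

The nitrile sulfide brings a chain of three atoms, C7, N4 and S5, with carbon at one end and sulfur at the other. The alkyne brings the two atoms C1 and C3. Two bonds form between the partners. The new bond C7-C1 joins the carbon bearing the aryl group to the alkyne carbon bearing hydrogen. The new bond S5-C3 joins the sulfur to the alkyne carbon bearing the tert-butyl group.

The product `CC(C)(C)c1cc(-c2cc(F)cc(F)c2)ns1` is a five-membered ring of three carbons, one nitrogen and one sulfur. Read around the labelled form `CC(C)(C)[c:3]1[s:5][n:4][c:7](-c2cc(F)cc(F)c2)[cH:1]1`, S5 is bonded to N4 and C3, C3 to C1, C1 to C7, and C7 to N4. The tert-butyl group stands on the ring carbon next to sulfur, and the aryl group stands on the ring carbon next to nitrogen. The one ring hydrogen stands on C1, between these two substituted carbons. C7-N4 is drawn as a triple bond in the nitrile sulfide and as a ring bond in the product. C1-C3 is likewise drawn as a triple bond in the alkyne and as a ring bond in the product. Both pairs of atoms stay bonded, and the product is drawn uncharged. All atoms of both partners stand in the product, a one-to-one adduct of the two.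

How far a bond has come means the share that it has made of its change in Wiberg bond order between the path's two ends; energies are electronic, at B3LYP-D3(BJ)/def2-SVP, in the gas phase, counted from the complex of the two partners. The step has a barrier of 13.8 kcal/mol and a reaction energy of -75.1 kcal/mol. At the saddle point C7-C1 measures 2.25 Å (bond order 0.25) and S5-C3 measures 2.95 Å (bond order 0.18). There the two forming bonds have come 18% of their way on the mean; in its class, 205 steps computed alike, the median is 18% and eight of ten lie between 16% and 20%: this step lies inside that span. Cut in two at their median reaction energy, -75.4 kcal/mol, these steps part so: the more downhill half has its saddle points at a median of 17%, the other half at 19%: in this class the bonds have come less far at the saddle points of the more downhill steps; this step is of the less downhill half. The 87 classes computed alike, cut in three by their median reaction energies: in the most downhill third (-107.9 kcal/mol to -31.5 kcal/mol) the classes' saddle points lie at a median of 27%, in the middle third at 39%, in the third at the uphill end (-9.5 kcal/mol to +39.7 kcal/mol) at 51%; this step's class, at -75.4 kcal/mol, is of the first third; for related steps textbooks know this direction, the more downhill the earlier the saddle point, as the Hammond postulate. On a next step of this step's class allow for 2 points to either side of the class's median: eight of ten or more of its steps lie within that; less far the more downhill that next step is. This step's reaction energy is better taken from ωB97M-V/def2-TZVP, which on the same geometries gives -83.0 kcal/mol. At ωB97M-V/def2-TZVP the median reaction energy for this step's class would be about -83 kcal/mol in place of -75.4 kcal/mol.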